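`C[C:1]#[N+:2][N-:4]/[C:8](C)=[N:9]/C1CC1`

The bonds to make and break stand in the labelled drawing, read along the chain from the carbon C1 to the nitrogen N9: `C[C:1]#[N+:2][N-:4]/[C:8](C)=[N:9]/C1CC1>>C[c:1]1[n:2][n:4][c:8](C)[n:9]1C1CC1`. As drawn, from left to right, this step is a ring closure of an N-imidoyl nitrile imine to a 4H-1,2,4-triazole. The reactant `C[C:1]#[N+:2][N-:4]/[C:8](C)=[N:9]/C1CC1` has a chain of five atoms at its working end: C1, N2, N4, C8 and N9. C1 carries a methyl group and is triply bonded to N2. N2 bears the formal positive charge, and its neighbour N4 bears the formal negative charge. N4 is singly bonded to C8, which carries the second methyl group and is doubly bonded to N9. N9, at the far end of the chain, carries a cyclopropyl group. The one new bond is C1-N9, which joins the two ends of the chain and closes a five-membered ring. Nothing in the chain has to break outright: the other changes in the drawing are changes of bond order between atoms that stay bonded. The C1-N2 triple bond drops to a double bond. N4-C8 rises to a double bond. C8-N9 drops to a single bond. The product `C[c:1]1[n:2][n:4][c:8](C)[n:9]1C1CC1` is a neutral ring with no formal charges, in which N9 is bonded to C1 and C8 and bears the cyclopropyl group. Measured from the reactant at its lowest located minimum, the two barriers share one level, B3LYP-D3(BJ)/def2-SVP, which also gave geometries and harmonic frequencies; the gas counts as ideal, 1 atm, 298.15 K; in this class one molecule passes through the saddle point. To reach a free energy of activation the electronic barrier is corrected for zero-point energy, for thermal enthalpy and, through minus the temperature times its change, for entropy. In electronic energy the barrier is 5.3 kcal/mol, in free energy 6.5 kcal/mol: this step's correction comes to +1.2 kcal/mol. Four in five of 33 counted steps of the class show a correction from +0.4 kcal/mol to +1.2 kcal/mol, median +0.7 kcal/mol; this step's correction lies at the upper end of that range. With only the electronic barrier of a further step in hand: add 0.7 kcal/mol, keep 0.5 kcal/mol as margin; at least four of five counted steps lay inside. This step's own sum, 6.0 kcal/mol, misses the computed 6.5 kcal/mol by 0.5 kcal/mol: inside the margin.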